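In `CO[B:5](OC)[C@@H:2]1[CH:8]=[CH:9][CH:3]=[C:6]1C#N>>CO[B:5](OC)[C@H:8]1[CH:2]=[C:6](C#N)[CH:3]=[CH:9]1`, B5-C8 has to form and B5-C2 has to break. The reactant is a five-membered carbon ring with two double bonds and a boron atom carrying two methoxy groups. Boron travels between two neighbouring ring carbons, from C2 to C8, and keeps both methoxy groups. The double bonds shift with it: C8-C9 drops to a single bond, C3-C6 drops to a single bond, C2-C6 rises to a double bond and C9-C3 rises to a double bond.

The 4-pyridyl member, `CO[B:5](OC)[C@H:2]1[CH:8]=[CH:9][CH:3]=[C:6]1c1ccncc1>>CO[B:5](OC)[C@@H:8]1[CH:2]=[C:6](c2ccncc2)[CH:3]=[CH:9]1`, makes and breaks the same two bonds. The cyano member and the 4-pyridyl member differ in one group, and that group stands on C6. No bond to boron forms or breaks at C6. The atom is bonded to C2, which gives up boron, and it stands two bonds from C8 by way of C2, at the far end of the move.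

What does exchanging this one group do to the height of the barrier? At the saddle point, does B5-C2, the bond beside the group, look different between the two members, and does B5-C8? Where does each step end?

The barrier comes up for answer at this point. Unless something else is named, an energy here is an electronic energy at ωB97M-V/def2-TZVP on geometries from B3LYP-D3(BJ)/def2-SVP in the gas phase, and a barrier is counted from the reactant at its lowest located minimum. For this pair, going from the 4-pyridyl member to the cyano member raises the barrier in electronic energy above the reactant at its lowest located minimum at ωB97M-V/def2-TZVP//B3LYP-D3(BJ)/def2-SVP in the gas phase by 1.2 kcal/mol, from 14.4 kcal/mol to 15.6 kcal/mol.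

Now the two saddle points, side by side. The varied group stands beside C2. The bond to take up is B5-C2, then B5-C8, then the evenness of the two changes. Bond orders are Wiberg bond orders in the IAO basis, at B3LYP-D3(BJ)/def2-SVP. How far has B5-C2 come in each member, how far has B5-C8, and how evenly do they move? The two members are about the same in the mean share of their change in bond order that the two forming and breaking bonds have made, the share of its change in bond order that B5-C8 has made, the share of its change in bond order that B5-C2 has made and the synchronicity, all at the transition state. Along the path, the transition state is central in both members.

The end of the step remains. Each product is again a five-membered ring with two double bonds, now with boron on C8 and the varied group on C6, and with C2-C6 and C9-C3 as the double bonds. The reaction energy in electronic energy between the separate, relaxed molecules of the two sides at ωB97M-V/def2-TZVP//B3LYP-D3(BJ)/def2-SVP in the gas phase for the 4-pyridyl member, 2.4 kcal/mol, and that for the cyano member, 2.6 kcal/mol, are about the same.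

How far does the effect on the barrier hang on the method? The pair can be set side by side once more, with the method that supplied the geometries: the barrier in electronic energy above the reactant at its lowest located minimum at B3LYP-D3(BJ)/def2-SVP in the gas phase for the 4-pyridyl member, 14.8 kcal/mol, is lower than that for the cyano member, 16.2 kcal/mol.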